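Read from left to right, the drawing is `C/[CH:9]=[CH:4]\[CH:1]=[O:5].C[C:3](c1ccccc1)=[CH2:6]>>C[C@H:9]1[CH:4]=[CH:1][O:5][C@@:3](C)(c2ccccc2)[CH2:6]1`. C9 carries a methyl group, and its neighbour C4 is joined to C1, the aldehyde carbon, whose oxygen is O5. C3 carries a methyl group and a phenyl ring, and C6 is a methylene end.

Which bonds change? C9-C6 and O5-C3 form, and a ring of six atoms closes in the product. C1-O5, C9-C4 and C6-C3 each drop to a single bond, and C4-C1 rises to a double bond. As drawn, from left to right, this step is a hetero-Diels-Alder reaction of a heterodiene with an alkene.

Where were the structures found? The saddle point and the minima on both sides were optimised at B3LYP-D3(BJ)/def2-SVP. At that saddle point the reacting atoms form a ring of six atoms, and its shape is endo, with methyl as the reference group. Each further level here is a single point on those geometries.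

How high is the barrier at the geometry's own level, and what energy separates the two sides? How far do these numbers differ at the other levels?

Energies are given in electronic energy at B3LYP-D3(BJ)/def2-SVP in the gas phase and a barrier is counted from the separated molecules, unless something else is named. For this step the calculation finds a barrier that comes to 16.5 kcal/mol in electronic energy above the separated molecules at B3LYP-D3(BJ)/def2-SVP in the gas phase. Between reactants and product it gives a -29.5 kcal/mol reaction energy in electronic energy between the separate, relaxed molecules of the two sides at B3LYP-D3(BJ)/def2-SVP in the gas phase.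

What does a new basis set alone give, with the functional of the geometry's level kept? This single point gives a barrier that comes to 20.0 kcal/mol in electronic energy above the separated molecules at B3LYP-D3(BJ)/def2-TZVP//B3LYP-D3(BJ)/def2-SVP in the gas phase. For the two sides of the step it gives a -23.0 kcal/mol reaction energy in electronic energy between the separate, relaxed molecules of the two sides at B3LYP-D3(BJ)/def2-TZVP//B3LYP-D3(BJ)/def2-SVP in the gas phase. Set against B3LYP-D3(BJ)/def2-SVP, B3LYP-D3(BJ)/def2-TZVP//B3LYP-D3(BJ)/def2-SVP raises the barrier, counted from the separated molecules, by 3.5 kcal/mol; both barriers are in electronic energy in the gas phase.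

What does a new functional give on the original basis set? The same saddle point now has a barrier that comes to 14.9 kcal/mol in electronic energy above the separated molecules at PBE0-D3(BJ)/def2-SVP//B3LYP-D3(BJ)/def2-SVP in the gas phase. The two sides of the step are separated by a -38.4 kcal/mol reaction energy in electronic energy between the separate, relaxed molecules of the two sides at PBE0-D3(BJ)/def2-SVP//B3LYP-D3(BJ)/def2-SVP in the gas phase. Set against B3LYP-D3(BJ)/def2-SVP, PBE0-D3(BJ)/def2-SVP//B3LYP-D3(BJ)/def2-SVP lowers the barrier, counted from the separated molecules, by 1.6 kcal/mol; both barriers are in electronic energy in the gas phase.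

What does a level with both a new functional and a new basis set give? Its single point gives a barrier that comes to 23.5 kcal/mol in electronic energy above the separated molecules at ωB97X-D/def2-TZVP//B3LYP-D3(BJ)/def2-SVP in the gas phase. For reactants and product it gives a -30.2 kcal/mol reaction energy in electronic energy between the separate, relaxed molecules of the two sides at ωB97X-D/def2-TZVP//B3LYP-D3(BJ)/def2-SVP in the gas phase. Set against B3LYP-D3(BJ)/def2-SVP, ωB97X-D/def2-TZVP//B3LYP-D3(BJ)/def2-SVP raises the barrier, counted from the separated molecules, by 7.0 kcal/mol; both barriers are in electronic energy in the gas phase.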